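Exam question: for the step `O=C1N[c:7]2c(cc[c:5]([O:8][CH2:3][CH:1]=[CH2:2])[cH:4]2)/C1=C1/Nc2ccccc2C1=O>>O=C1N[C:7]2=C(C=C[C:5](=[O:8])[C@@H:4]2[CH2:2][CH:1]=[CH2:3])/C1=C1/Nc2ccccc2C1=O`, state which bonds change, describe the transition state, and give the barrier and the energy of the product.

What has to happen for C4, a ring carbon bearing one hydrogen, to take up the three-carbon chain held on O8, and how large is the barrier?

In kind, the step is the Claisen rearrangement of an allyl aryl ether.

Start with the drawn structures. One bond forms and one breaks: C2-C4 forms and C3-O8 breaks. In the reactant, C3 is the chain carbon on oxygen, and C2 is the terminal carbon of the chain's double bond. The chain is therefore joined through its opposite end in the product. C4 lies between C5, which bears O8, and C7, which bears the amide nitrogen. The hydrogen on C4 stays in place, and in the product C4 is a saturated ring carbon carrying the chain.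

The drawing also demands changes beyond these two bonds. O8-C5 turns into a double bond, giving a ketone at C5, and C1-C3 turns into a double bond. C2-C1, C5-C4 and C7-C4 each drop to a single bond. The benzene ring that bears O8 in the reactant is no longer aromatic in the product.

Two questions come next. How long are C2-C4 and C3-O8 at the transition state, and what bond orders do they carry? What bond orders do the neighbouring bonds show in that same structure?

In what comes next, GFN2-xTB gave the bond orders, of Wiberg's kind. The reactant shows a C3-O8 length of 1.42 Å at the reactant end, and the product shows C2-C4 measuring 1.56 Å at the product end. The saddle point has 2.12 Å for C2-C4 and 2.04 Å for C3-O8 in the transition structure. Those two bonds carry a bond order of 0.37 for C2-C4 and a bond order of 0.33 for C3-O8. Beside these stand a bond order of 1.43 for O8-C5 and a bond order of 1.48 for C1-C3. The other bond of the chain has a bond order of 1.45 for C2-C1. The two ring bonds at C4 have a bond order of 1.17 for C5-C4 and a bond order of 1.24 for C7-C4.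

What remains is the height of the barrier and the energy of the product. Here, the measure is gas-phase electronic energy, from the reactant-side minimum, unless noted. A neural network potential named OrbMol v2 supplied structures and energies. For this step the computation shows a barrier that comes to 39.3 kcal/mol. Where does the step finish? It closes with a reaction energy that comes to 9.8 kcal/mol from the first minimum to the last. A single starting conformer stands behind the barrier. The potential mimics ωB97M-V with def2-TZVPD. The energy of the saddle point was lowered by three tenths of a kcal/mol, to match DFT on related steps.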